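`[CH:1]#[N+:6][CH2-:7].CC(=O)O[CH:4]=[C:8](C)C`

Two bonds have to be made: C1-C8 forms and C7-C4 forms. They join the two carbon ends of `[CH:1]#[N+:6][CH2-:7]` to the two alkene carbons of `CC(=O)O[CH:4]=[C:8](C)C`. C8 carries two methyl groups and C4 carries the acetoxy group. The product `CC(=O)O[C@@H:4]1[CH2:7][N:6]=[CH:1][C:8]1(C)C` is a five-membered ring in which C8-C4 drops to a single bond and C1-N6 drops to a double bond. No bond of the drawn structures breaks.

How high is the saddle point of this step, and how does the answer depend on what is meant by the word barrier? A convention is needed at this point: energies are given in electronic energy at ωB97M-V/def2-TZVP//B3LYP-D3(BJ)/def2-SVP in the gas phase, unless something else is named, and a barrier is counted from the separated molecules. On that footing the calculation gives a barrier of 10.6 kcal/mol in electronic energy above the separated molecules at ωB97M-V/def2-TZVP//B3LYP-D3(BJ)/def2-SVP in the gas phase.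

What does the kind of energy do to this number? With the vibrational ground state included one obtains a barrier of 11.9 kcal/mol in electronic energy with zero-point energy above the separated molecules at ωB97M-V/def2-TZVP//B3LYP-D3(BJ)/def2-SVP in the gas phase. The thermal terms lead to a barrier of 11.3 kcal/mol in enthalpy above the separated molecules at ωB97M-V/def2-TZVP//B3LYP-D3(BJ)/def2-SVP in the gas phase. The free energy is a different matter, and the computed value is a barrier of 23.9 kcal/mol in free energy (harmonic, 1 atm) above the separated molecules at ωB97M-V/def2-TZVP//B3LYP-D3(BJ)/def2-SVP in the gas phase. As a shift, going from electronic energy to free energy (harmonic, 1 atm) at B3LYP-D3(BJ)/def2-SVP in the gas phase raises the barrier, counted from the separated molecules, by 13.3 kcal/mol. With the low modes treated differently, the result is a barrier of 24.3 kcal/mol in free energy (low modes after Grimme, 1 atm) above the separated molecules at ωB97M-V/def2-TZVP//B3LYP-D3(BJ)/def2-SVP in the gas phase. The standard state of a free energy for dissolved species is a fixed reference concentration of each species, in place of the fixed reference pressure used for a gas. Referred to that state, the same saddle point shows a barrier of 22.0 kcal/mol in free energy (harmonic, 1 M) above the separated molecules at ωB97M-V/def2-TZVP//B3LYP-D3(BJ)/def2-SVP in the gas phase, and with both changes made it shows a barrier of 22.4 kcal/mol in free energy (low modes after Grimme, 1 M) above the separated molecules at ωB97M-V/def2-TZVP//B3LYP-D3(BJ)/def2-SVP in the gas phase.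

What do other levels give on the same geometries? Set side by side, with the saddle point and the minima on both sides kept as optimised at B3LYP-D3(BJ)/def2-SVP, the barrier in electronic energy above the separated molecules in the gas phase comes to 8.0 kcal/mol at B3LYP-D3(BJ)/def2-SVP, 14.3 kcal/mol at B3LYP/6-31G(d), 7.3 kcal/mol at PBE0-D3(BJ)/def2-SVP, 10.6 kcal/mol at ωB97X-D/def2-SVP and 10.6 kcal/mol at ωB97M-V/def2-TZVP. Against the level of the geometry, going from B3LYP-D3(BJ)/def2-SVP to B3LYP/6-31G(d)//B3LYP-D3(BJ)/def2-SVP, in electronic energy in the gas phase, raises the barrier, counted from the separated molecules, by 6.2 kcal/mol. Likewise, going from B3LYP-D3(BJ)/def2-SVP to PBE0-D3(BJ)/def2-SVP//B3LYP-D3(BJ)/def2-SVP, in electronic energy in the gas phase, moves the barrier, counted from the separated molecules, by 0.7 kcal/mol, which counts as about the same. For the third functional, going from B3LYP-D3(BJ)/def2-SVP to ωB97X-D/def2-SVP//B3LYP-D3(BJ)/def2-SVP, in electronic energy in the gas phase, raises the barrier, counted from the separated molecules, by 2.6 kcal/mol.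

The medium comes at the end. For acetonitrile, going from the gas phase to a conductor-like polarizable continuum model of acetonitrile at B3LYP-D3(BJ)/def2-SVP, in electronic energy, raises the barrier, counted from the separated molecules, by 2.3 kcal/mol, while going from the gas phase to the SMD (solvation model based on density) continuum model of acetonitrile at B3LYP-D3(BJ)/def2-SVP, in electronic energy, raises the barrier, counted from the separated molecules, by 1.9 kcal/mol. For toluene, going from the gas phase to a conductor-like polarizable continuum model of toluene at B3LYP-D3(BJ)/def2-SVP, in electronic energy, raises the barrier, counted from the separated molecules, by 1.3 kcal/mol, while going from the gas phase to the SMD (solvation model based on density) continuum model of toluene at B3LYP-D3(BJ)/def2-SVP, in electronic energy, moves the barrier, counted from the separated molecules, by 0.9 kcal/mol, which counts as about the same.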